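Start with the drawing, and read off which groups sit on or next to the reacting atoms: `[H]/N=[C:6]1\[O:8]C[C@@H:7]1[OH:4]>>[H]/N=[C:6](/[OH:4])[C@H:7]1C[O:8]1`. The steps of one class all share one pattern of changing bonds between the same elements; in this step two carbon-oxygen bonds form and two carbon-oxygen bonds break; the members are steps that start from one molecule, taken from two public data sets and computed anew. Of a structure only the changing bonds, and which of them have an atom in common, decide on membership; 9 non-hydrogen atoms is the largest member's size.

What do you see on the left? You see a four-membered ring made of C6, O8, a methylene carbon and C7. Look at C6 closely. It is a ring carbon with an imino group on it: a double bond to a nitrogen, and that nitrogen carries one hydrogen. Its two single bonds run to the ring oxygen O8 and to C7. And what sits on C7? It bears a hydroxyl group, whose oxygen is O4, and one hydrogen, and its other ring neighbour is the methylene carbon. O8 is the ring oxygen between C6 and that methylene carbon.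

Which bonds change? Take the two ring carbons that exchange oxygens, one at a time. At C6, O8-C6 breaks and O4-C6 forms. At C7, O4-C7 breaks and C7-O8 forms.

What is new on the right? You now have a three-membered ring of C7, O8 and the methylene carbon. C6 stands outside that ring as a substituent on C7. It bears the hydroxyl group through O4, next to its imino group.

B3LYP-D3(BJ)/def2-SVP for energies, geometries and harmonic frequencies alike, an ideal gas at 298.15 K and 1 atm; in this class one molecule passes through the saddle point, and barriers count from the minimum at the reactant end of the path. A free energy of activation holds more than the electronic barrier: the changes in zero-point energy and thermal enthalpy, and the entropy change times minus the temperature. In electronic energy the barrier is 88.8 kcal/mol, in free energy 84.3 kcal/mol: this step's correction comes to -4.5 kcal/mol. One molecule keeps its translation and nearly all its rotation: the entropy term alone comes to -0.6 kcal/mol. 127 steps of the class are counted: their median correction is -3.5 kcal/mol, and four of five run from -4.9 kcal/mol to -2.6 kcal/mol; this step's correction lies inside that range. To estimate a further step of this class, take 3.5 kcal/mol off its electronic barrier and expect to be within 1.4 kcal/mol, as for at least four in five counted steps. What the median correction gives here, 85.3 kcal/mol, misses the computed 84.3 kcal/mol by 1.0 kcal/mol: inside the margin.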